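Two bonds are at stake in `N(/N=C\c1ncc(cc1)C)c1c2c([n:5]cn1)sc(C(C)(C)C)c2.[CH3:1][Br:4]>>c1c(C)cnc(/C=N\Nc2c3c([n+:5]([CH3:1])cn2)sc(C(C)(C)C)c3)c1.[Br-:4]`: N5-C1 forms and C1-Br4 breaks. What happens here is an SN2 attack on an alkyl halide by the ring nitrogen of a pyridine-type heteroarene.

What sits around the reacting atoms? In the reactant, N5 is a ring nitrogen of the six-membered ring and carries no substituent. Its two ring neighbours are a carbon bearing one hydrogen and a fusion carbon bonded to the sulfur of the five-membered ring. C1 carries three hydrogens and the bromine. The side chain that holds the methylated pyridine ring stands on the ring carbon opposite N5, and the tert-butyl group stands on the five-membered ring. In the product, N5 bears C1 and a formal positive charge, and the bromine appears as bromide.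

What do the two bonds measure on either side of the step? The bromomethane has a C1-Br4 distance of 1.94 Å in the path's first minimum, and the methylated product has N5-C1 of length 1.46 Å at the product end.

What does the saddle point look like between these two pictures? The optimised structure shows N5-C1 measuring 1.91 Å and C1-Br4 at 2.49 Å at the transition state, with N5-C1-Br4 at 180° at the saddle point.

How much of each bond is present in that structure? Here, GFN2-xTB gave the Wiberg bond orders and the charges. The saddle point carries a bond order of 0.40 for N5-C1 at the saddle point and a bond order of 0.53 for C1-Br4.

Which partner gives electrons? In the calculation, the substrate has given up charge at the transition state, and the bromomethane has taken up charge at the saddle point.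

How high is the climb to this saddle point? The coordinates and energies were obtained with OrbMol v2 (a neural network potential). From here on, gas-phase free energy (298 K, 1 atm, low modes after Grimme) is meant, counted from the isolated molecules, where nothing else is named. The calculation gives this step a barrier of 38.6 kcal/mol. The path was followed from a single starting conformer. The potential imitates ωB97M-V/def2-TZVPD.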